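`CC(C)O[C:2](=[O:6])[CH:9]=[C:1]=[O:7].C[C:5]#[CH:8]>>CC(C)O[c:2]1[o:6][c:5](C)[cH:8][c:1](=[O:7])[cH:9]1`

`CC(C)O[C:2](=[O:6])[CH:9]=[C:1]=[O:7].Cl[C:5]#[CH:8]>>CC(C)O[c:2]1[o:6][c:5](Cl)[cH:8][c:1](=[O:7])[cH:9]1`

Taken from left to right as drawn, the one reaction is a [4+2] cycloaddition of an alpha-oxoketene with an alkyne to a 4H-pyran-4-one and so is the other.

The methyl member and the chloro member share one left-hand partner, the alpha-oxoketene `CC(C)O[C:2](=[O:6])[CH:9]=[C:1]=[O:7]`. In it C2 bears the isopropoxy group and a double bond to O6, and a single bond joins C2 to C9; C9 is double-bonded to C1, and C1 to O7. The second partner on the left-hand side is an alkyne with a triple bond between C5 and C8 and a hydrogen on C8: `C[C:5]#[CH:8]` in the methyl member, `Cl[C:5]#[CH:8]` in the chloro member. The right-hand side of each reaction is one molecule, `CC(C)O[c:2]1[o:6][c:5](C)[cH:8][c:1](=[O:7])[cH:9]1` for the methyl member and `CC(C)O[c:2]1[o:6][c:5](Cl)[cH:8][c:1](=[O:7])[cH:9]1` for the chloro member, with a six-membered ring of C2, O6, C5, C8, C1 and C9. Two bonds stand there that the left-hand side lacks: O6-C5 and C1-C8. No bond between two atoms is gone. O6-C2 and C9-C1 each drop to a single bond. C2-C9 rises to a double bond. C5-C8 is a triple bond on the left-hand side and a double bond on the right-hand side. The one group changed is the group on C5: a methyl group in the methyl member, a chloro group in the chloro member. On each side it sits directly on C5, an atom whose bonds change: on the left-hand side at the end of the triple bond, on the right-hand side in the ring, next to O6 and C8.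

Which member has the lower, that is the more negative, reaction energy is said only for differences above 1.0 kcal/mol; both reaction energies are defined alike: the difference between the separate, relaxed molecules of the two sides, with the left-hand side subtracted; the four numbers rest on the structures optimised in the gas phase; what is compared throughout is the electronic reaction energy at B3LYP-D3(BJ)/def2-SVP. In the gas phase the reaction energy of the methyl member is -49.2 kcal/mol and that of the chloro member -52.9 kcal/mol: a difference of 3.7 kcal/mol, and the chloro member lies lower. For the reaction energy in a conductor-like polarizable continuum model of acetonitrile the calculation returns -50.5 kcal/mol for the methyl member and -54.1 kcal/mol for the chloro member, so that the chloro member lies 3.6 kcal/mol lower. Run the chloro member's reaction forwards and the methyl member's backwards, on paper: the energy of that exchange is the chloro member's reaction energy less the methyl member's. On going from the gas phase to the conductor-like model of acetonitrile the reaction energy of the methyl member shifts by -1.3 kcal/mol, the one of the chloro member by -1.2 kcal/mol; with its sign, the difference is -3.7 kcal/mol before and -3.6 kcal/mol after the change, 0.1 kcal/mol apart. For 333 pairs from 229 reactions of the class, 0.4 kcal/mol is the median size of a difference's change, 0.9 kcal/mol that of a reaction energy's shift; in eight pairs out of ten the change is 1.1 kcal/mol or less; 217 pairs can be ranked in the gas phase, and in the conductor-like model of acetonitrile the ranking is unchanged in 196, reversed in 1 and lost, as too close, in 20; this pair was itself counted. Given a further pair from this class, the difference in the gas phase is kept as the estimate in the conductor-like model of acetonitrile, with 1.1 kcal/mol either way covering eight cases out of ten; the lower member stays the lower in 196 of 217 pairs that can be ranked; single reaction energies are shifted at least twice as much, 0.9 kcal/mol against 0.4 kcal/mol in the median; agreement between the two settings is counted; the accuracy of the continuum model is a separate matter. For this pair the rule is off by 0.1 kcal/mol, a miss within the 1.1 kcal/mol that covers eight pairs in ten; and the chloro member keeps the lower reaction energy from the gas phase to the conductor-like model of acetonitrile.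

How often such an estimate holds was counted on some computed cases of the class; for further cases it may hold less often.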